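In `[N-:2]=[N+:6]=[O:8].C/[CH:7]=[CH:3]/OC(F)(F)F>>C[C@@H:7]1[O:8][N:6]=[N:2][C@H:3]1OC(F)(F)F` the bonds to make are O8-C7 and N2-C3, while O8-N6 and C7-C3 each drop to a single bond. As drawn, from left to right, this step is a 1,3-dipolar cycloaddition of nitrous oxide to an alkene. On the left stands nitrous oxide, a chain of three atoms, N2, N6 and O8, drawn with two double bonds, a negative charge on the end nitrogen N2 and a positive charge on the middle nitrogen N6. Its partner is a small alkene, with C7 and C3 as the two carbons of the double bond. C7 carries a methyl group and one hydrogen. C3 carries one hydrogen and the oxygen of a trifluoromethoxy group, and the two groups are drawn trans across the double bond. O8 at the end of the chain joins C7, the carbon with the methyl group, and N2 joins C3, the carbon with the ether oxygen. The right side is one molecule with no formal charges: a five-membered ring with the atoms O8, N6, N2, C3 and C7 in that order and a double bond between the two nitrogens. Both ring carbons are drawn as stereocentres.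

The geometries come from B3LYP-D3(BJ)/def2-SVP and stay the same at both levels; electronic energies in the gas phase are used throughout; each reaction energy is taken between the separate, relaxed molecules of the two sides. The reaction energy of this step is -2.3 kcal/mol at B3LYP/def2-SVP, -6.6 kcal/mol at B3LYP-D3(BJ)/def2-SVP; that is a shift of -4.3 kcal/mol. Among the 284 steps counted for this class, the median shift is -5.0 kcal/mol, with eight of ten between -6.1 kcal/mol and -4.0 kcal/mol; this step, one of those counted, lies inside that span. Given a further step of the class, the class's rule gives that step's reaction energy at B3LYP-D3(BJ)/def2-SVP as the one at B3LYP/def2-SVP less 5.0 kcal/mol, usually to within 1.1 kcal/mol, that span's farthest reach from its median; the margin tells how well the one level can stand in for the other in this class, not how accurate either is. On this step: -2.3 kcal/mol less 5.0 kcal/mol gives -7.3 kcal/mol; the value computed at B3LYP-D3(BJ)/def2-SVP is -6.6 kcal/mol; the difference, 0.7 kcal/mol, is inside the margin; taken over unchanged, the value at B3LYP/def2-SVP would lie 4.3 kcal/mol from the one at B3LYP-D3(BJ)/def2-SVP.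

How often such an estimate holds was counted on some computed cases of the class; for further cases it may hold less often.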